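Notes to self on the ring opening of `O=C1CNC(=O)C=N1`, labelled `O=[C:1]1[CH:6]=[N:9][C:5](=O)[CH2:7][NH:8]1`. Start with what is drawn. The reactant is a six-membered ring with two nitrogens and two carbonyl groups. C7 is a methylene carbon. On one side it is bonded to the carbonyl carbon C5, on the other to N8, which carries a hydrogen. N8 is bonded to the second carbonyl carbon, C1. C1 is joined to C6, which bears one hydrogen and has a double bond to N9. N9 goes back to C5 by a single bond.

The product is `[O-]/[C:1](=[CH:6]/[N+:9]#[C:5][O-])[NH+:8]=[CH2:7]`, an open chain. C7-C5 breaks, and no new bond is made. The drawn structures also shuffle the bonds around the former ring. C7-N8 rises to a double bond, with a formal positive charge on N8. C5-N9 is drawn as a triple bond with a formal positive charge on N9, and the oxygen on C5 ends singly bonded and is drawn with a negative charge. C6-N9 drops to a single bond. C1-C6 rises to a double bond, and the oxygen on C1 ends singly bonded and is drawn with a negative charge.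

What would one expect without any numbers? The forecaster reasoned that the electron pair of the breaking bond would drift toward C5, and that C7 would lean on the lone pair of N8. It reasoned that the open product would carry separated charges with nothing around it to steady them, so that it should lie high above the closed ring. The forecaster concluded that such a climb should put the transition state late. The barrier was expected to be large, since it should include the cost of separating charge and of giving up the conjugation of the ring. The forecaster argued that the other bond changes would go along continuously with the stretching of the one breaking bond, so that the path should run in one stage.

Now the path itself. Two conventions for later: barriers are counted from the minimum at the reactant end of the path; unless something else is named they are given in electronic energy, in the gas phase, at B3LYP-D3(BJ)/def2-SVP; bond orders are Wiberg bond orders in the IAO basis.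

The thing to watch is the distance between the methylene carbon and the carbonyl carbon. Near the reactant end, at 5% of the stretch of the path in which the bonds change the electronic energy at B3LYP-D3(BJ)/def2-SVP in the gas phase is 11.2 kcal/mol above the minimum at the reactant end of the path, with C7-C5 at 1.66 Å (bond order 0.89).

Next place to look is the top of the profile, again with an eye on the same bond: at 69% of that stretch the energy is 49.2 kcal/mol, with C7-C5 at 2.31 Å (bond order 0.24). That point is the saddle, as the transition state lies at 69% of the stretch of the path in which the bonds change.

For the climb, the geometry level has a barrier in electronic energy above the minimum at the reactant end of the path at B3LYP-D3(BJ)/def2-SVP in the gas phase that comes to 49.2 kcal/mol. The single point on the same geometries has a barrier in electronic energy above the minimum at the reactant end of the path at ωB97M-V/def2-TZVP//B3LYP-D3(BJ)/def2-SVP in the gas phase that comes to 60.6 kcal/mol.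

Checking the forecast against this. On the height: the blind forecast of 50.0 kcal/mol for the barrier in electronic energy above the minimum at the reactant end of the path at B3LYP-D3(BJ)/def2-SVP in the gas phase came out 0.8 kcal/mol too high, which counts as a hit. As to where the saddle sits, the blind forecast that the transition state would be late holds: judged by how far the bond changes have come, the transition state is late. The forecast that the path would run in one stage holds: the path has a single stage.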